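The case pairs an azomethine imine, `CC(=O)[N-:4][N+:8](C)=[CH2:3]`, with an acrylamide, `CNC(=O)[CH:1]=[CH2:6]`. As drawn, the methylene carbon C3 is doubly bonded to N8, which carries a methyl group and a formal positive charge. N8 is singly bonded to N4, which carries the formal negative charge and an acetyl group. In the other molecule the terminal methylene carbon C6 is doubly bonded to C1, and C1 bears the N-methylamide group. The product, `CNC(=O)[C@H:1]1[N:4](C(C)=O)[N:8](C)[CH2:3][CH2:6]1`, is a saturated five-membered ring holding two adjacent nitrogen atoms, with the amide group on the carbon next to the acylated nitrogen.

The bond changes can be read directly from these drawings. C3-C6 forms and N4-C1 forms. C3-N8 drops to a single bond, and C6-C1 drops to a single bond. The saddle point treated is the endo one, with the acrylamide in its s-cis arrangement.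

Three matters are left open by the drawings. Where along the path does the transition state lie? Do the bonds change in a single sweep or in separate phases? And how high is the barrier?

Two conventions apply throughout: unless something else is named, an energy here is an electronic energy at B3LYP-D3(BJ)/def2-SVP in the gas phase, and a barrier is counted from the complex of the two partners; and by bond order is meant the Wiberg bond order in the IAO basis, by charge the IAO charge.

The path is followed from the reactant end, and the quantities to watch are the two separations between the ends of the dipole and the alkene carbons. In the calculation, at 24% of the stretch of the path in which the bonds change the electronic energy at B3LYP-D3(BJ)/def2-SVP in the gas phase is 3.2 kcal/mol above the complex of the two partners, with C3-C6 at 2.46 Å (bond order 0.21), N4-C1 at 2.40 Å (0.15).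

On the location of the saddle point, the transition state lies at 33% of the stretch of the path in which the bonds change, and judged by how far the bond changes have come, the transition state is early. The height of the path there amounts to a barrier of 3.6 kcal/mol in electronic energy above the complex of the two partners at B3LYP-D3(BJ)/def2-SVP in the gas phase. A single-point evaluation on the same geometries yields a barrier of 6.9 kcal/mol in electronic energy above the complex of the two partners at ωB97M-V/def2-TZVP//B3LYP-D3(BJ)/def2-SVP in the gas phase.

As to the manner of the change, along the path the bonds change in one stage. For each new bond the computed profile locates a midpoint: C3-C6 reaches half of its change at 47% of the stretch of the path in which the bonds change, and N4-C1 reaches half of its change at 60% of that stretch. These two statements are all that this study offers on the relative timing of the two bonds, and nothing beyond them is claimed.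

What remains is to inspect the ring on the product side of the saddle point, again through the two new contacts and the energy that accompanies them. On that side, at 74% of the stretch of the path in which the bonds change the electronic energy at B3LYP-D3(BJ)/def2-SVP in the gas phase is 16.9 kcal/mol below the complex of the two partners, with C3-C6 at 1.70 Å (bond order 0.88), N4-C1 at 1.99 Å (0.62).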